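I start with what is drawn. The reactant is `N=[C:8]=[CH:1][N:6]=[C:4](N)N`. C8 is the middle carbon of a cumulated unit: an imine nitrogen with its hydrogen on one side, C1 on the other. C1 carries one hydrogen and is bonded to N6. N6 is doubly bonded to C4. C4 bears two amino groups. So the chain runs C8, C1, N6, C4, with a double bond at each end of it.

The product is `[H]/N=[C:8]1/[CH:1]=[N:6][C:4]1(N)N`. Now the four atoms make a ring. C4-C8 forms. C1-C8 drops to a single bond. C1-N6 rises to a double bond. C4-N6 drops to a single bond. No bond is broken outright. The imine nitrogen stays outside the ring on C8, and both amino groups stay on C4, which now has four single bonds.

What would one guess from this alone? The forecaster reasoned that closing a ring of four atoms should be costly. It thought that both carbon ends were electron-poor, and that the two amino groups should stabilise the open chain. The forecaster argued that taking C4 out of that conjugation would cost extra, so it expected a high barrier. The forecaster reasoned that the product should be poorly stabilised, so the transition state should look like the product and lie late. Since only one new bond forms and the double bonds shift with it, the forecaster expected a smooth path in one stage.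

Now I walk the path. I need conventions before any number. On energies: unless something else is named, an energy here is an electronic energy at B3LYP-D3(BJ)/def2-SVP in the gas phase, and a barrier is counted from the minimum at the reactant end of the path. On the electronic descriptors: the charges are IAO charges and the bond orders are of Wiberg's kind, in the IAO basis.

I watch the gap between the two chain ends. Where is the top of the path? The calculation says that the transition state lies at 26% of the stretch of the path in which the bonds change. What does the molecule look like there? By the calculation, 26% into the stretch of the path in which the bonds change, the electronic energy at B3LYP-D3(BJ)/def2-SVP in the gas phase stands at 42.0 kcal/mol above the minimum at the reactant end of the path; C4-C8 is 2.20 Å long (bond order 0.36).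

On the position: the blind forecast that the transition state would be late does not hold: judged by how far the bond changes have come, the transition state is early.

How high is that top, stated as a barrier? The calculation gives a barrier of 42.0 kcal/mol in electronic energy above the minimum at the reactant end of the path at B3LYP-D3(BJ)/def2-SVP in the gas phase. A second level on the same geometry gives a barrier of 43.0 kcal/mol in electronic energy above the minimum at the reactant end of the path at ωB97M-V/def2-TZVP//B3LYP-D3(BJ)/def2-SVP in the gas phase. On the height: the blind forecast of 32.0 kcal/mol for the barrier in electronic energy above the minimum at the reactant end of the path at B3LYP-D3(BJ)/def2-SVP in the gas phase came out 10.0 kcal/mol too low.

Next I ask how far along the new bond reaches its midpoint. The calculation finds that C4-C8 is half changed at 34% of the stretch of the path in which the bonds change.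

Then I go to the product end of the stretch. The thing to look at is again the distance across the ring, and the energy that remains. In the calculation, 99% into the stretch of the path in which the bonds change, the electronic energy at B3LYP-D3(BJ)/def2-SVP in the gas phase stands at 19.3 kcal/mol above the minimum at the reactant end of the path; C4-C8 is 1.65 Å long (bond order 0.84).

One question is left: does anything interrupt the way between these points? On the shape of the path: the blind forecast that the path would run in one stage holds: the path runs in one stage.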